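`C/[C:8](O)=[C:6](/O)[CH:3](O)[CH:7]=O`

Which bonds change in the step below, and how far and in which direction is its barrier corrected? At the saddle point the bonds change in a ring of four reacting atoms, C8, C6, C3 and C7, in the step `C/[C:8](O)=[C:6](/O)[CH:3](O)[CH:7]=O>>C[C:8](O)([CH:7]=O)/[C:6](O)=[CH:3]/O`. A carbon-carbon bond forms, a carbon-carbon bond breaks, a carbon-carbon single bond becomes a double bond and a carbon-carbon double bond becomes a single bond: this step and the other members of its class, steps that start from one molecule, taken from two public data sets and computed anew, share this pattern of bonds. Membership goes by the changing bonds and by which of them share an atom, not by what else the molecule bears; the largest member has 10 non-hydrogen atoms. The reactant is an open chain of five carbons, with a methyl group on C8 at one end and an aldehyde group at the other, where C7 bears one hydrogen and a doubly bonded oxygen. C8 and C6 share the carbon-carbon double bond, and each of them bears a hydroxyl group. C3 stands between C6 and C7 as a saturated carbon, with one hydrogen and a hydroxyl group. In the step C3-C7 breaks and C8-C7 forms, so the aldehyde group stands on C3 in the reactant and on C8 in the product. C3-C6 rises to a double bond, and C6-C8 drops to a single bond. In the product C8 is a branch point that bears no hydrogen: its four groups are the methyl group, the hydroxyl group, the aldehyde group and C6. C6 and C3 share the new double bond, each with a hydroxyl group, and C3 also bears one hydrogen. Both barriers count from the minimum at the reactant end of the path, at B3LYP-D3(BJ)/def2-SVP in the gas phase, with geometries and harmonic frequencies of that level; in this class one molecule passes through the saddle point. At absolute zero the vibrations still hold energy, the zero-point energy; its change up to the saddle point corrects the electronic barrier. For this step the calculation gives 51.8 kcal/mol in electronic energy and 50.4 kcal/mol with zero-point energy: its correction is -1.4 kcal/mol. Counted over 812 of the class's steps, the correction has a median of -2.6 kcal/mol; the middle four fifths reach from -3.5 kcal/mol to -1.4 kcal/mol; the step told here lies at the upper end of that range. A margin of 1.2 kcal/mol around the electronic barrier less 2.6 kcal/mol took in at least four in five of these steps: keep it for a further step. Checked on this step itself: 49.2 kcal/mol from the rule, 50.4 kcal/mol from the calculation, a distance of 1.2 kcal/mol, inside the margin.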